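The case pairs two small molecules, `CNO` and `CN=O`, and the labelled reaction is `[CH3:3][NH:2][OH:4].C[N:9]=[O:1]>>[NH:2]=[CH2:3].C[N@@H+:9]([O-:1])[OH:4]`. In the hydroxylamine partner, N2 carries a hydroxyl group through O4 and a methyl group at C3, of which H3 is one hydrogen. In the nitroso partner, N9 bears a methyl group and is doubly bonded to O1. As drawn, N9 receives both migrating groups: H3-N9 forms and O4-N9 forms, while C3-H3 breaks and N2-O4 breaks. What remains of the hydroxylamine is the imine `[CH2:3]=[NH:2]`, in which C3-N2 rises to a double bond. The nitroso partner ends as `C[N@@H+:9]([O-:1])[OH:4]`, in which O1-N9 drops to a single bond, with a formal positive charge on N9 and a formal negative charge on O1. Five of the six named atoms form the ring of the transition state, and one bond that changes lies outside that ring.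

From the structures alone, a forecaster reasoned that the two transfers would be unequal. It reasoned that the nitrogen-oxygen bond of the hydroxylamine should be weak and that the lone pair on N9 would pull the oxygen across. Removal of the hydrogen from a saturated carbon was expected to be the harder part, and the forecaster thought that it would become feasible only once N2 carried developing charge. The forecaster concluded that N2-O4 would change before H3-N9. It expected the transition state to come late, with the hydrogen motion largely afterwards. The forecaster inferred that a path with one transition state would still run in two stages. The forecaster argued that the barrier should reflect a charge-separated product poorly stabilised without a medium, a hydrogen leaving a saturated carbon, and two new bonds forced onto one nitrogen.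

Two conventions are needed to follow the path. On the energies, what follows is electronic energy at B3LYP-D3(BJ)/def2-SVP in the gas phase wherever nothing else is named, with each barrier counted from the complex of the two partners. On the bonds, bond orders are Wiberg bond orders in the IAO basis.

On the reactant side of the summit, the thing to look at is where O4 and H3 stand between their old and new partners: at 26% of the stretch of the path in which the bonds change the electronic energy at B3LYP-D3(BJ)/def2-SVP in the gas phase is 40.5 kcal/mol above the complex of the two partners, with H3-N9 at 1.68 Å (bond order 0.13), O4-N9 at 2.11 Å (0.18), C3-H3 at 1.13 Å (0.78), N2-O4 at 1.81 Å (0.80). The location of the summit is the next question, and the transition state lies at 39% of the stretch of the path in which the bonds change. At that summit the path shows a 49.7 kcal/mol barrier in electronic energy above the complex of the two partners at B3LYP-D3(BJ)/def2-SVP in the gas phase. On the same geometries, the second level yields a 61.9 kcal/mol barrier in electronic energy above the complex of the two partners at ωB97M-V/def2-TZVP//B3LYP-D3(BJ)/def2-SVP in the gas phase. The blind forecast of 40.0 kcal/mol for the barrier in electronic energy above the complex of the two partners at B3LYP-D3(BJ)/def2-SVP in the gas phase was 9.7 kcal/mol too low.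

As to position, the blind forecast that the transition state would be late does not hold: judged by how far the bond changes have come, the transition state is central. Two comparisons at the summit are available: O4-N9 and H3-N9 are about equally far along at the transition state, and at the transition state, C3-H3 and O4-N9 are about equally far along. Concerning the sequence of the bond changes, the blind forecast that N2-O4 would change before H3-N9 along the path stays open: the calculation does not settle it. The forecast that the path would run in two stages does not hold: the path runs in one stage.

What remains is the product end, where the contact between O4 and N9 deserves attention beside the two severed bonds: at 99% of the stretch of the path in which the bonds change the electronic energy at B3LYP-D3(BJ)/def2-SVP in the gas phase is 8.3 kcal/mol above the complex of the two partners, with H3-N9 at 1.04 Å (bond order 0.82), O4-N9 at 1.59 Å (0.69), C3-H3 at 2.10 Å (0.03), N2-O4 at 2.67 Å (0.03).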